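In `Cl[C:2]#[N+:4][N-:8]c1ccccc1` the chlorine sits on C2 and the phenyl group on N8, the two ends of the three-atom chain through N4. In `[CH:6]#[C:9]SC` a methylthio group sits on C9 of the triple bond and a hydrogen on C6. The methyl member has `[CH:6]#[C:9]C` as its partner, with a methyl group in that place on C9. The reaction as drawn for the methylthio member is `Cl[C:2]#[N+:4][N-:8]c1ccccc1.CS[C:9]#[CH:6]>>CS[c:9]1[c:2](Cl)[n:4][n:8](-c2ccccc2)[cH:6]1`. Two bonds form, C2-C9 and N8-C6. The product carries a five-membered ring with the chlorine and the varied group on neighbouring carbons. The varied group stands on C9, an atom that gains a bond.

The forecaster pictured the alkyne as the electron-rich partner. It thought a methyl group would be only a weak donor. The forecaster reasoned that the sulfur lone pair would conjugate with the triple bond and raise the filled pi level. It reasoned that polarizable sulfur would soften charge displacement at C9 and C6. The forecaster judged the position on C9 a mismatch that would mute the benefit. The forecaster assumed a small cost from the size of the group near the forming bond. It concluded that the orbital effect and polarizability would outweigh both costs, and it expected the methylthio member to have the lower barrier. It also guessed a figure for the gap.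

What follows is electronic energy at ωB97M-V/def2-TZVP on geometries from B3LYP-D3(BJ)/def2-SVP in the gas phase, with each barrier counted from the separated molecules, wherever nothing else is named. On the direction of the effect, the blind forecast that the methylthio member would have the lower barrier holds: the barrier in electronic energy above the separated molecules at ωB97M-V/def2-TZVP//B3LYP-D3(BJ)/def2-SVP in the gas phase for the methylthio member, 4.3 kcal/mol, is lower than that for the methyl member, 6.6 kcal/mol. The blind forecast of 1.5 kcal/mol for the gap by which the methylthio member would lie below the other, both barriers taken in electronic energy above the separated molecules at ωB97M-V/def2-TZVP//B3LYP-D3(BJ)/def2-SVP in the gas phase, came out 0.8 kcal/mol too small, which counts as a hit. Set side by side, the barrier in electronic energy above the separated molecules at ωB97M-V/def2-TZVP//B3LYP-D3(BJ)/def2-SVP in the gas phase of the methylthio member lies 2.3 kcal/mol below that of the methyl member.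

Each transition state has the reacting atoms in a ring of five atoms. The varied group stands on C9. The bond to ask about next is C2-C9. C2-C9 at the transition state of the methylthio member, 2.41 Å, is longer than that bond at the transition state of the methyl member, 2.37 Å. The other new bond, N8-C6, forms at C6. N8-C6 at the transition state of the methylthio member, 2.44 Å, is shorter than that bond at the transition state of the methyl member, 2.49 Å. How far each bond has come is a matter of bond order, and the bond orders are of Wiberg's kind, in the IAO basis, at B3LYP-D3(BJ)/def2-SVP. C2-C9 and N8-C6 are about equally far along at the transition state of the methylthio member, and C2-C9 and N8-C6 are about equally far along at the transition state of the methyl member. The two members are about the same in the share of its change in bond order that C2-C9 has made and the share of its change in bond order that N8-C6 has made, all at the transition state. Along the path, the transition state is early in both members.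

The step ends at `CSc1cn(-c2ccccc2)nc1Cl` for the methylthio member and at `Cc1cn(-c2ccccc2)nc1Cl` for the methyl member. For these two ends, the reaction energy in electronic energy between the separate, relaxed molecules of the two sides at ωB97M-V/def2-TZVP//B3LYP-D3(BJ)/def2-SVP in the gas phase for the methyl member, -115.5 kcal/mol, is higher than that for the methylthio member, -116.6 kcal/mol. Finally, the barrier in electronic energy above the separated molecules at B3LYP-D3(BJ)/def2-SVP in the gas phase for the methyl member, 2.6 kcal/mol, is higher than that for the methylthio member, 0.7 kcal/mol.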